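`N/[CH:5]=[N:4]/O[CH:3]=[O:6]`

Which bonds have to be made between C3, N4, C5 and O6, and which of them lose order, in `N/[CH:5]=[N:4]/O[CH:3]=[O:6]>>N[C@@H:5]1[O:6][C@H:3]2O[N:4]21`?

What changes in this step is this: a carbon-nitrogen bond forms, a carbon-oxygen bond forms, a carbon-nitrogen double bond becomes a single bond and a carbon-oxygen double bond becomes a single bond; the class of this step holds steps that start from one molecule, taken from two public data sets and computed anew, that share one pattern of such changes with it.

For the class it counts which bonds change and which of them share an atom, nothing else in the molecule; no member has more than 8 non-hydrogen atoms.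

What is the starting molecule? It is an open chain of six non-hydrogen atoms, with no ring and no formal charge. C5 carries an amino group and a hydrogen and is double-bonded to N4. The double bond is drawn with the amino group and the oxygen on N4 on opposite sides. That unlabelled oxygen links N4 to C3, a formyl carbon that bears one hydrogen and is double-bonded to O6.

Which atoms become partners? C3 and N4 are already linked through the unlabelled oxygen, and C3-N4 forms across it. O6, the end of the chain, is joined to C5 in the new bond C5-O6. C3-O6 drops to a single bond, and C5-N4 drops to a single bond.

What is new in the product? It is bicyclic: a three-membered ring of C3, N4 and the unlabelled oxygen shares its C3-N4 edge with another ring, which runs through O6 and C5. C3 now bears a hydrogen, two oxygens and N4. C5 bears the amino group, a hydrogen, O6 and N4, and both carbons are drawn as stereocentres.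

Electronic energies in the gas phase, barriers from the minimum at the reactant end of the path; both levels on geometries from B3LYP-D3(BJ)/def2-SVP.

-0.9 kcal/mol: by so much this step's barrier moves from B3LYP/def2-SVP, 61.4 kcal/mol, to B3LYP-D3(BJ)/def2-SVP, 60.5 kcal/mol.

Eight of ten of the 36 steps of its class computed alike show a move between -0.9 kcal/mol and +0.3 kcal/mol, with a median of -0.1 kcal/mol: this step lies at the lower edge of that span.

In the median the class hardly moves, by -0.1 kcal/mol: what matters is the allowance; for a next step of this class computed alike, add the class's median to its barrier at B3LYP/def2-SVP and allow 0.8 kcal/mol either way for the barrier at B3LYP-D3(BJ)/def2-SVP: it held in eight of ten or more of these steps.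

If nothing is added, this step's barrier at B3LYP/def2-SVP is 0.9 kcal/mol off the one at B3LYP-D3(BJ)/def2-SVP; once the median is added the distance is 0.8 kcal/mol (the sum: 61.3 kcal/mol): within the allowance.

This step belongs to the 36 steps counted.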